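I start with the drawn structures. The amino member is `N[c:6]1o[cH:1][cH:5][c:2]1N`. The methyl member is `C[c:2]1[c:6](N)o[cH:1][cH:5]1`. Both are five-membered rings holding one oxygen. In both, C6 carries an amino group and is bonded to the ring oxygen. C1 is bonded to that oxygen too and carries a hydrogen. C5 carries a hydrogen. C2 is where the two members differ: an amino group in one, a methyl group in the other. Nothing else is changed.

Now the step itself, as in `N[c:6]1o[cH:1][cH:5][c:2]1N>>N[C:6]12O[CH:1]1[CH:5]=[C:2]2N`. C6-C1 forms across the ring. C6, the oxygen and C1 then make a three-membered ring. What remains is a four-membered carbon ring of C6, C1, C5 and C2, sharing the C6-C1 edge. In the product C2-C5 is drawn double. The methyl member ends as `CC1=C[C@@H]2O[C@]12N`.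

Where does the varied group sit? C2 is bonded to C6. C6 is one end of the new bond. The varied group is thus next to an atom that gains a bond, and it sits on an atom whose two ring bonds change in kind.

My questions are these. What does the exchange at C2 do to the height of the climb? How far apart are C6 and C1 at the top in each member? Where does the step end in each?

I need energies now, and one convention for them: unless something else is named, an energy here is an electronic energy at ωB97M-V/def2-TZVP on geometries from B3LYP-D3(BJ)/def2-SVP in the gas phase, and a barrier is counted from the minimum at the reactant end of the path.

I take the climb at once. The calculation gives that the barrier in electronic energy above the minimum at the reactant end of the path at ωB97M-V/def2-TZVP//B3LYP-D3(BJ)/def2-SVP in the gas phase of the amino member and that of the methyl member lie 0.4 kcal/mol apart, which counts as about the same. Side by side, the barrier in electronic energy above the minimum at the reactant end of the path at ωB97M-V/def2-TZVP//B3LYP-D3(BJ)/def2-SVP in the gas phase for the methyl member, 88.3 kcal/mol, and that for the amino member, 88.7 kcal/mol, are about the same.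

Next I look at the saddle points. The bond to ask about is C6-C1, the only one newly made, with one end next to the varied group. The calculation finds that C6-C1 at the transition state of the amino member, 1.96 Å, is longer than that bond at the transition state of the methyl member, 1.86 Å. I also want the place of the saddle point along the path, and for that a word on measure: by bond order is meant the Wiberg bond order in the IAO basis, at B3LYP-D3(BJ)/def2-SVP. By that measure, the transition state is early in both members.

Then the end of the step. Each product holds the two small fused rings. According to the calculation, the reaction energy in electronic energy between the minima at the two ends of the path at ωB97M-V/def2-TZVP//B3LYP-D3(BJ)/def2-SVP in the gas phase for the amino member, 57.2 kcal/mol, is lower than that for the methyl member, 62.6 kcal/mol.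

One check remains: the climb at the level of the geometries themselves. There the calculation gives a barrier for the amino member of 89.8 kcal/mol in electronic energy above the minimum at the reactant end of the path at B3LYP-D3(BJ)/def2-SVP in the gas phase. Beside it stands a barrier for the methyl member of 90.3 kcal/mol in electronic energy above the minimum at the reactant end of the path at B3LYP-D3(BJ)/def2-SVP in the gas phase.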